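A: The step as drawn is `C1[C@H](N(Cc2nc3c(n2C[C@H]2CCC[N:7](C2)CC(C)C)cccc3)C)c2ncccc2CC1.[CH3:3][Br:9]>>CC(C)C[N@+:7]1([CH3:3])CCC[C@H](Cn2c(CN(C)[C@H]3CCCc4cccnc43)nc3ccccc32)C1.[Br-:9]`. In the substrate, N7 carries an isobutyl group and two ring methylene carbons. In the bromomethane, C3 carries three hydrogens and Br9.

B: What about the other nitrogens in the substrate?

A: A further tertiary amine nitrogen, a benzimidazole and a pyridine ring stand elsewhere in the substrate, and none of them changes a bond as drawn.

B: Which bonds do change?

A: N7-C3 forms and C3-Br9 breaks. The product has a formal positive charge on N7, beside a bromide ion. In kind, the step is an SN2 attack on an alkyl halide by a tertiary amine.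

B: How high does the barrier lie, then? And which kind of energy, and which zero, does that number belong to?

A: Let us fix the terms: numbers mean gas-phase electronic energy, measured from the isolated molecules, save where noted. Behind energies and geometries stands a neural network potential, OrbMol v2. Here this step has a 21.4 kcal/mol barrier, in electronic energy, above the separated molecules. The path was followed from a single initial conformer.

B: What happens to that number when we leave the bare electronic energy?

A: On the scale of free energy (low modes after Grimme, 1 atm and 298 K), the barrier from the separated molecules lies 13.4 kcal/mol above its value in electronic energy. The step then has a 34.8 kcal/mol barrier, in free energy, above the separate molecules.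

B: What does the treatment of low modes do?

A: Each vibration's entropy is placed between that of a harmonic oscillator and that of a free rotor, closer to the rotor the softer the vibration, while zero-point energy and enthalpy stay harmonic.

B: Can the same saddle point be counted from another zero?

A: Yes, and the number for it is a 24.7 kcal/mol barrier, in electronic energy, above the two partners' complex. The electronic barrier is 3.3 kcal/mol higher from the complex of both partners than from the isolated molecules.

B: And the same zero in free energy?

A: There this step has a 27.6 kcal/mol barrier, in free energy, above the partners' complex. The potential imitates ωB97M-V with def2-TZVPD.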